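A: Start with the bromo member, `C[C:10]1=[CH:9][C@@H:8]2[C:3](=O)[O:4][C@H:7]1[C:2](Br)=[C:6]2C`. The bromine sits on C2. C2 is bonded to C7, and C7 carries O4, the ring oxygen of the lactone bridge. On its other side C2 is double-bonded to C6, and C6 bears a methyl group and is bonded to C8. C8 carries the carbonyl carbon C3.

B: So the group that varies sits next to C7, with C6 between it and C8. What else stands near the reacting atoms?

A: C7 and C8 are the two bridgeheads, each with one hydrogen. The other neighbour of C7 is C10, which bears a second methyl group. C10 is double-bonded to C9, and C9 is bonded to C8. The methyl groups sit on C6 and C10 in every member.

B: What happens to this molecule?

A: The reaction as drawn is `C[C:10]1=[CH:9][C@@H:8]2[C:3](=O)[O:4][C@H:7]1[C:2](Br)=[C:6]2C>>C[c:10]1[cH:9][cH:8][c:6](C)[c:2](Br)[cH:7]1.O=[C:3]=[O:4]`. Two bonds break, C8-C3 and C7-O4. The carbonyl carbon C3 leaves with both oxygens as carbon dioxide, `O=C=O`. The carbocycle has six atoms as drawn, and it ends up as the benzene ring of `Cc1ccc(C)c(Br)c1`.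

B: And the other members?

A: Each keeps this skeleton and carries a different group on C2: the methylthio member `CSC1=C(C)[C@@H]2C=C(C)[C@H]1OC2=O`, the trifluoromethyl member `CC1=C[C@@H]2C(=O)O[C@H]1C(C(F)(F)F)=C2C` and the methoxy member `COC1=C(C)[C@@H]2C=C(C)[C@H]1OC2=O`.

B: How would you group them?

A: By the atom bonded to C2. The methylthio and methoxy groups attach through sulfur and oxygen, and each of those atoms carries a methyl group. The bromo member has a single bromine atom there. The trifluoromethyl group attaches through carbon, and that carbon carries three fluorines.

B: What would one expect from the structures alone?

A: The forecaster reasoned that positive charge would gather at C7 and in the ring during the loss of the bridge. It reasoned that any group easing electron deficiency at C7 would lower the barrier. The forecaster mistakenly held that the methylthio group would feed C7 through its lone pairs, which in fact donate toward C6 and not C7, and so expected that this group would give the lowest barrier.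

B: And the remaining three?

A: On the same premise, the forecaster reasoned that the methoxy group would also donate but would pull harder by induction, and that it would come second. The forecaster argued that the bromo group would be near neutral and would stand above those two. The forecaster expected that the trifluoromethyl group would drain density from C7 and would give the highest barrier.

B: Then the barriers. How are they counted?

A: Barriers are counted from the reactant at its lowest located minimum; unless something else is named they are given in electronic energy, in the gas phase, at ωB97M-V/def2-TZVP//B3LYP-D3(BJ)/def2-SVP.

B: Where do the four members stand?

A: The blind forecast that the barriers would rise in the order the methylthio member, the methoxy member, the bromo member and the trifluoromethyl member stays open: the calculation does not settle it: in rising order of the barrier in electronic energy above the reactant at its lowest located minimum at ωB97M-V/def2-TZVP//B3LYP-D3(BJ)/def2-SVP in the gas phase: the methoxy member, 20.5 kcal/mol, and the trifluoromethyl member, 20.5 kcal/mol, and the bromo member, 20.8 kcal/mol, and the methylthio member, 21.4 kcal/mol, about the same.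

B: How wide is that?

A: The spread comes to a range of 0.9 kcal/mol between the lowest and the highest value of the barrier in electronic energy above the reactant at its lowest located minimum at ωB97M-V/def2-TZVP//B3LYP-D3(BJ)/def2-SVP in the gas phase in the series.

B: One quantity at a time, then. What about the reaction energies?

A: In rising order of the reaction energy in electronic energy between the separate, relaxed molecules of the two sides at ωB97M-V/def2-TZVP//B3LYP-D3(BJ)/def2-SVP in the gas phase: the methoxy member, -44.1 kcal/mol; the bromo member, -41.1 kcal/mol, and the trifluoromethyl member, -40.5 kcal/mol, about the same; the methylthio member, -38.9 kcal/mol. Next come the transition states, and here bond orders are Wiberg bond orders in the IAO basis, at B3LYP-D3(BJ)/def2-SVP.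

B: In the bromo member, which of the two breaking bonds has moved further?

A: C7-O4 is further along than C8-C3 at the transition state of the bromo member. In figures, C8-C3 has made 28% of its change in bond order at the transition state of the bromo member, and C7-O4 has made 51% of its change in bond order.

B: And the methylthio, trifluoromethyl and methoxy members?

A: C8-C3 has made 28% of its change in bond order at the transition state of the methylthio member, and C7-O4 has made 52% of its change in bond order. Then C8-C3 has made 29% of its change in bond order at the transition state of the trifluoromethyl member, and C7-O4 has made 51% of its change in bond order. Then C8-C3 has made 24% of its change in bond order at the transition state of the methoxy member, and C7-O4 has made 50% of its change in bond order.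

B: Taking the two bonds as a pair?

A: On average the two breaking bonds stand at 40% of their change in bond order at the transition state of the bromo member, and on average the two breaking bonds stand at 40% of their change in bond order at the transition state of the methylthio member. For the other two, on average the two breaking bonds stand at 40% of their change in bond order at the transition state of the trifluoromethyl member, and on average the two breaking bonds stand at 37% of their change in bond order at the transition state of the methoxy member.

B: How evenly do they change?

A: The calculation assigns a synchronicity of 0.70 at the transition state of the bromo member and a synchronicity of 0.70 at the transition state of the methylthio member. The other two have a synchronicity of 0.73 at the transition state of the trifluoromethyl member and a synchronicity of 0.65 at the transition state of the methoxy member.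

B: And the length of C7-O4 at the saddle point?

A: The optimised structures show C7-O4 measuring 1.95 Å at the transition state of the bromo member and C7-O4 measuring 1.95 Å at the transition state of the methylthio member. The remaining structures show C7-O4 measuring 1.93 Å at the transition state of the trifluoromethyl member and C7-O4 measuring 1.93 Å at the transition state of the methoxy member.

B: Where on the path does that put the saddle point?

A: The transition state is early in all four members.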